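Bonds to make and break in `C1CC[C:4]([CH-:9][N+:5]#[C:2]C2CC2)=[C:7]([CH3:3])C1>>C1CC/[C:4](=[CH:9]/[N:5]=[CH:2]/C2CC2)[C:7](=[CH2:3])C1`: H3-C2 forms and H3-C3 breaks. As drawn, from left to right, this step is a [1,6] shift of hydrogen from a methyl group, cis to the dipole on the far carbon of the vinyl group, to the nitrile carbon of a C-vinyl nitrile ylide, giving a 2-azatriene. In the ylide, C3 is the methyl carbon on C7, and H3 is one of its three hydrogens. C7 and C4 share a double bond, and both belong to a six-membered carbocycle. C4 also holds C9, a carbon with one hydrogen and the formal minus charge. C9 is bonded to N5, which has the formal plus charge and a triple bond to C2. C2 has no hydrogen in the ylide, and its one other neighbour is a cyclopropyl group. The azatriene has neither formal charge. Its C2 holds the former H3 beside the cyclopropyl group, and N5 is doubly bonded to C2. C4-C9 rises to a double bond and C7-C4 drops to a single bond. C3-C7 rises to a double bond, and C3 is then an exocyclic methylene end. Each barrier stands above the reactant at its lowest located minimum; the level is B3LYP-D3(BJ)/def2-SVP throughout, and the kind of energy is electronic; every structure stays as optimised in the gas phase; a solvent model changes the energy alone. For this step a barrier of 14.8 kcal/mol in a conductor-like polarizable continuum model of acetonitrile stands beside one of 15.4 kcal/mol in the SMD (solvation model based on density) continuum model of acetonitrile; the shift with the change of model is +0.6 kcal/mol. Among the steps counted for the class, 166 in all, the median of the shifts is +0.6 kcal/mol, and +0.5 kcal/mol to +0.8 kcal/mol is the span of eight in ten; this step, itself counted, lies within that span. As for a further step of this class, its barrier in the conductor-like model of acetonitrile plus 0.6 kcal/mol stands for the one in the SMD model of acetonitrile, the margin being 0.2 kcal/mol, the span's greatest distance from the median; the margin is as wide as the shift scatters in the class and says nothing of a model's accuracy. Put to this step, the rule gives 14.8 kcal/mol plus 0.6 kcal/mol, or 15.4 kcal/mol: to the tenth the barrier computed in the SMD model of acetonitrile; the barrier in the conductor-like model of acetonitrile, left as it is, lies 0.6 kcal/mol from the value computed in the SMD model of acetonitrile.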